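The forecaster thought of a cycloaddition at once, with the three-atom unit of one molecule closing onto a ring double bond of the other. I begin there too, but I name the players before I go on. For the labels, partner A is `[O-:1][N+:6]#[C:8]Cl`, which bears O1, N6 and C8, and partner B is `O=C1C=CC(=O)[C:7](Br)=[CH:9]1`, which bears C7 and C9. I read the drawn structures. Partner A is a short chain: chlorine on C8, then N6, then O1, with a formal plus on the nitrogen and a formal minus on the oxygen. Partner B is a six-membered ring with two carbonyl groups. C7 carries the bromine. C9 carries a hydrogen. Each of the two sits next to one carbonyl carbon. In the product, C8-C9 is a new bond. O1-C7 is a new bond as well. A new ring of five atoms stands fused to the old one.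

Now the reasoning from the structures alone. The forecaster reasoned that the two carbonyl groups and the bromine make the ring double bond hungry for electrons. It reasoned that the filled orbital of the three-atom unit should therefore donate into the empty orbital of that double bond. The forecaster mistook C8 for the nucleophilic end, which in a nitrile oxide like partner A is the oxygen, and so thought that C8 should go for the hydrogen-bearing C9. The bromine was thought to shield C7, so the oxygen's approach should be less developed at the saddle point. On the distances, the forecaster expected the carbon-carbon contact to be the tighter of the two and the oxygen-carbon contact the wider.

Then the height. The forecaster judged both molecules to be reactive partners of their kind. It thought that the chlorine would dampen C8 somewhat and that the bromine would add some cost. The forecaster argued that the six-membered ring would give up nothing special on reacting. Its guess for the climb was set accordingly. The forecaster also reasoned that both new bonds would still be long at the top and that much energy would be released, so the saddle point should come early.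

I turn to the calculation, geometry before energy. I check the carbon-carbon contact. The optimised saddle point has C8-C9 at 2.17 Å at the transition state, and its reacting atoms make a ring of five. The forecast of 2.15 Å for C8-C9 came out 0.02 Å too short, which counts as a hit. Next the oxygen end. There I find O1-C7 at 2.42 Å. For this second distance, the forecast of 2.45 Å for O1-C7 came out 0.03 Å too long, which counts as a hit.

I want the orbitals as well. Here the gap from the HOMO of partner A to the LUMO of partner B at B3LYP-D3(BJ)/def2-SVP, 3.3 eV, is smaller than the gap from the HOMO of partner B to the LUMO of partner A at B3LYP-D3(BJ)/def2-SVP, 7.3 eV.

Now the energy, and I fix the convention before I quote anything: energies are given in electronic energy at ωB97M-V/def2-TZVP//B3LYP-D3(BJ)/def2-SVP in the gas phase, unless something else is named, and a barrier is counted from the separated molecules. The climb comes out as a 6.7 kcal/mol barrier in electronic energy above the separated molecules at ωB97M-V/def2-TZVP//B3LYP-D3(BJ)/def2-SVP in the gas phase. On the height, the blind forecast of 11.5 kcal/mol for the barrier in electronic energy above the separated molecules at ωB97M-V/def2-TZVP//B3LYP-D3(BJ)/def2-SVP in the gas phase came out 4.8 kcal/mol too high. For the whole step the calculation gives a reaction energy of -51.4 kcal/mol in electronic energy between the separate, relaxed molecules of the two sides at ωB97M-V/def2-TZVP//B3LYP-D3(BJ)/def2-SVP in the gas phase.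

One question is left: where on the path does the saddle point stand? I need bond orders for that, and a word on what they mean: the charges are IAO charges and the bond orders are of Wiberg's kind, in the IAO basis, at B3LYP-D3(BJ)/def2-SVP. At the carbon end, C8-C9 has covered 30% of the way to its product bond order at the transition state. At the oxygen end, O1-C7 has covered 17% of the way to its product bond order. As a single figure, on average the two forming bonds stand at 23% of their change in bond order. As to the position on the path, the blind forecast that the transition state would be early holds: this is an early transition state.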